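`CC(=O)[C:1](C)=[N+:5]=[N-:9].Br[C:4]#[CH:7]`

Before any number is quoted, it has to be clear what is being climbed. Five atoms make up the ring in which the bonds change: C1, N5 and N9 of the diazo compound `CC(=O)[C:1](C)=[N+:5]=[N-:9]`, and C4 and C7 of the bromoalkyne `Br[C:4]#[CH:7]`. C1-C7 forms and N9-C4 forms, and the product `CC(=O)[C@@:1]1(C)[N:5]=[N:9][C:4](Br)=[CH:7]1` holds the new ring. C1 carries the acetyl group and a methyl group, and C4 carries the bromine.

How high is the barrier of this step? That question has no answer until a convention is fixed. For what comes next, the level is ωB97M-V/def2-TZVP//B3LYP-D3(BJ)/def2-SVP in the gas phase and the energies are given in electronic energy, unless something else is named; a barrier is counted from the separated molecules. Under that convention the saddle point stands at a barrier of 15.7 kcal/mol in electronic energy above the separated molecules at ωB97M-V/def2-TZVP//B3LYP-D3(BJ)/def2-SVP in the gas phase.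

What does the bare electronic energy leave out? The vibrations come into view with the zero-point energy: going from electronic energy to electronic energy with zero-point energy at B3LYP-D3(BJ)/def2-SVP in the gas phase moves the barrier, counted from the separated molecules, by 0.7 kcal/mol, which counts as about the same. Thermal terms are the next item, and going from electronic energy to enthalpy at B3LYP-D3(BJ)/def2-SVP in the gas phase moves the barrier, counted from the separated molecules, by 0.1 kcal/mol, which counts as about the same. What happens on the way to free energy? Here going from electronic energy to free energy (harmonic, 1 atm) at B3LYP-D3(BJ)/def2-SVP in the gas phase raises the barrier, counted from the separated molecules, by 12.2 kcal/mol.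

How far can the softest vibrations be trusted as harmonic oscillators? The treatment after Grimme places the entropy of each vibration between that of a harmonic oscillator and that of a free rotor, moving toward the rotor as the vibration gets softer, while zero-point energy and enthalpy remain harmonic. With it the computed result is a barrier of 28.1 kcal/mol in free energy (low modes after Grimme, 1 atm) above the separated molecules at ωB97M-V/def2-TZVP//B3LYP-D3(BJ)/def2-SVP in the gas phase.

Which standard state is meant? With the harmonic treatment and the other standard state, the calculation yields a barrier of 26.0 kcal/mol in free energy (harmonic, 1 M) above the separated molecules at ωB97M-V/def2-TZVP//B3LYP-D3(BJ)/def2-SVP in the gas phase.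

One item is still open: where does the climb begin? Two molecules that meet offer a choice of starting points. How far apart do the two zeros lie? The optimised structures settle this: counted from the complex of the two partners the barrier in electronic energy at B3LYP-D3(BJ)/def2-SVP in the gas phase is 5.8 kcal/mol higher than counted from the separated molecules. The depth of the complex is no sharp number here: in a double-zeta basis close partners borrow each other's basis functions, and that lowers both the complex and the transition state by a few kcal/mol against the separated molecules. The same saddle point also shows a barrier of 20.2 kcal/mol in electronic energy above the complex of the two partners at ωB97M-V/def2-TZVP//B3LYP-D3(BJ)/def2-SVP in the gas phase.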